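The oxazol-2-yl member is `c1coc([C:8](=[O:1])[SiH3:4])n1>>c1coc([C:8][O:1][SiH3:4])n1`, and the 4-cyanophenyl member is `N#Cc1ccc([C:8](=[O:1])[SiH3:4])cc1>>N#Cc1ccc([C:8][O:1][SiH3:4])cc1`.

The pair shown is made of two reactions of a single class: from left to right as drawn, a 1,2-shift of silicon from carbon to oxygen in an acylsilane each time.

Both members share their reacting atoms, C8, O1 and Si4, and the same change of bonds among them. On the left-hand side of each reaction stands one acylsilane, in which C8 carries O1 through a double bond, Si4 through a single bond, and the varied group through a third bond. On the right-hand side stands one isomer of it, in which a chain runs from Si4 through O1 to C8. The right-hand side has the bond Si4-O1, which the left-hand side lacks; the bond Si4-C8 is gone. C8-O1 drops to a single bond, which leaves C8 with two bonds as drawn, one to O1 and one to the varied group. That group is the one difference between the members. In the oxazol-2-yl member it is a five-membered ring holding one oxygen and one nitrogen, joined to C8 through the ring carbon between those two atoms. In the 4-cyanophenyl member it is a benzene ring joined to C8, with the cyano group para to that attachment. On both sides the group sits directly on C8, an atom whose bonds change; the cyano group stands further off.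

The four reaction energies are electronic energies, computed for the gas phase; either member's reaction energy is a difference between the reactant and the product, each at its lowest located minimum: right-hand side less left-hand side; a difference of 1.0 kcal/mol or less is too close to call; above that, the lower reaction energy is the more negative or less positive one; the structures of reactants and products were optimised once, at B3LYP-D3(BJ)/def2-SVP, and both levels use them.

At B3LYP/def2-SVP the oxazol-2-yl member shows a reaction energy of 33.3 kcal/mol, the 4-cyanophenyl member one of 31.0 kcal/mol; the two differ by 2.3 kcal/mol, with the 4-cyanophenyl member the lower.

The oxazol-2-yl member's reaction energy at B3LYP-D3(BJ)/def2-SVP amounts to 34.6 kcal/mol, the 4-cyanophenyl member's to 32.7 kcal/mol: the 4-cyanophenyl member is lower in reaction energy by 1.9 kcal/mol.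

Subtracting the oxazol-2-yl member's reaction energy from the 4-cyanophenyl member's gives the energy of a formal exchange: the 4-cyanophenyl member's reaction forwards, the oxazol-2-yl member's backwards.

From B3LYP/def2-SVP to B3LYP-D3(BJ)/def2-SVP, +1.3 kcal/mol is the shift of the oxazol-2-yl member's reaction energy and +1.7 kcal/mol that of the 4-cyanophenyl member's: the difference goes from -2.3 kcal/mol to -1.9 kcal/mol, a change of 0.4 kcal/mol.

For this class the count runs over 98 pairs, which draw on 80 reactions: a reaction energy shifts by 2.1 kcal/mol in the median, a difference by 0.3 kcal/mol (sizes only); eight in ten differences change by 0.5 kcal/mol at most; ranking is possible at B3LYP/def2-SVP for 48 pairs: at B3LYP-D3(BJ)/def2-SVP the ranking comes out the same in 45, opposite in none, too close to call in 3; that count includes this pair.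

If the pair is a new one of this class, no correction is applied: the difference at B3LYP/def2-SVP is taken over at B3LYP-D3(BJ)/def2-SVP, and eight times out of ten that misses by 0.5 kcal/mol or less; the lower member stays the lower in 45 of 48 pairs that can be ranked; single reaction energies are shifted at least twice as much, 2.1 kcal/mol against 0.3 kcal/mol in the median; the counts compare one setting with the other and give no verdict on either level.

For this pair the rule is off by 0.4 kcal/mol, a miss within the 0.5 kcal/mol that covers eight pairs in ten; and the 4-cyanophenyl member keeps the lower reaction energy from B3LYP/def2-SVP to B3LYP-D3(BJ)/def2-SVP.

How often such an estimate holds was counted on some computed cases of the class; for further cases it may hold less often.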